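The bonds that have to be made and broken in `C1CC1[N+:7](=[CH2:1])[O-:8].C[N:2]=[CH2:5]>>C[N:2]1[CH2:1][N:7](C2CC2)[O:8][CH2:5]1` lie between the labelled atoms C1, N2, C5, N7 and O8. As drawn, from left to right, this step is a 1,3-dipolar cycloaddition of a nitrone to an imine. Two molecules stand on the left. The nitrone `[CH2:1]=[N+:7]([O-:8])C1CC1` has a double bond from its methylene carbon C1 to N7, which carries a formal positive charge, and O8 on N7 carries a formal negative charge. The imine `[CH2:5]=[N:2]C` has a double bond from N2 to the methylene carbon C5. A cyclopropyl group sits on N7, and a methyl group sits on N2. One uncharged molecule stands on the right: `C[N:2]1[CH2:5][O:8][N:7](C2CC2)[CH2:1]1`, with a new ring of five atoms, N2, C1, N7, O8 and C5. Two bonds form: C1-N2 joins the carbon of the nitrone to the nitrogen of the imine, and O8-C5 joins the oxygen of the nitrone to the carbon of the imine. C1-N7 drops to a single bond, and N2-C5 drops to a single bond. The formal charges on N7 and O8 are gone from the product. Throughout this class two molecules become one; energies, geometries and harmonic frequencies alike come from B3LYP-D3(BJ)/def2-SVP, gas phase; for both reaction energies the reactant side's energy is taken off the product side's: a difference between the separate, relaxed molecules of the two sides; 298.15 K, every species an ideal gas at 1 atm. The correction of this step is +16.6 kcal/mol: its reaction energy is -23.1 kcal/mol in electronic energy and -6.5 kcal/mol in free energy. The entropy term alone comes to +13.3 kcal/mol: the product is one molecule where two moved and turned freely, and that motion is now vibration; zero-point energy and thermal enthalpy make up the other +3.3 kcal/mol of the correction. Class aside, over 22,021 computed steps in which two molecules become one, none larger than 28 non-hydrogen atoms, the median correction is +18.1 kcal/mol, four in five from +16.1 kcal/mol to +19.7 kcal/mol; for a step whose class is not counted, that gives: electronic reaction energy plus 18.1 kcal/mol, margin 2.0 kcal/mol. That margin comes from the classes counted, most of them cycloadditions, and does not hold for every class: many steps that join two molecules add only about 15 kcal/mol. For the 73 steps counted in this class alone the correction has a median of +17.6 kcal/mol and spans +17.0 kcal/mol to +18.6 kcal/mol in four cases of five; this step's own correction lies under that range. On a further step of the class the estimate of the reaction energy in free energy is its electronic reaction energy plus 17.6 kcal/mol, give or take 1.0 kcal/mol, as far as that range reaches from the median; both margins are on the correction between the two kinds of energy, neither on the level's own error. The coarser rule, worked on this step, gives -5.0 kcal/mol where the calculation has -6.5 kcal/mol: 1.5 kcal/mol apart, inside the coarser rule's margin of 2.0 kcal/mol. With the class known, -23.1 kcal/mol plus 17.6 kcal/mol comes to -5.5 kcal/mol, which leaves 1.0 kcal/mol to the computed -6.5 kcal/mol, inside the class's margin of 1.0 kcal/mol; on this step the class's rule is the closer of the two; since the class's margin is the longer side of the class's range, a step beyond the end nearer the median can still lie inside that margin.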